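`FC(F)(F)[C:2]#[N+:5][O-:4].C[C:7](C)=[CH:8]Cl>>C[C:7]1(C)[O:4][N:5]=[C:2](C(F)(F)F)[C@H:8]1Cl`

`FC(F)(F)[C:2]#[N+:5][O-:4].C[C:7](C)=[CH:8]C=O>>C[C:7]1(C)[O:4][N:5]=[C:2](C(F)(F)F)[C@@H:8]1C=O`

Taken from left to right as drawn, each of the two reactions is a 1,3-dipolar cycloaddition of a nitrile oxide to an alkene.

The single change between the two reactions is the group on C8: a chlorine atom in the chloro member, a formyl group in the formyl member. The left-hand side of each reaction holds two separate molecules. One is the nitrile oxide, the same in both members, with a trifluoromethyl group on C2 and the chain C2-N5-O4, in which N5 bears a positive and O4 a negative formal charge. The other is an alkene whose double bond joins C7, bearing two methyl groups, to C8, bearing one hydrogen and the changed group. The right-hand side of each reaction holds one molecule with a five-membered ring made up of C2, N5, O4, C7 and C8, and it carries no formal charges. C2-C8 and O4-C7 are new bonds in this ring. C8-C7 drops to a single bond, and C2-N5, drawn triple on the left-hand side, is drawn double on the right-hand side. The changed group stands directly on C8, an atom whose bonds change: on the left-hand side on a carbon of the double bond, on the right-hand side on the ring carbon bonded to C2 and C7.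

Lower means further towards the negative; at 1.0 kcal/mol or less apart, two reaction energies are too close to call; the four numbers rest on the structures optimised at B3LYP-D3(BJ)/def2-SVP; both reaction energies are defined alike: the difference between the separate, relaxed molecules of the two sides, with the left-hand side subtracted; what is compared throughout is the electronic reaction energy in the gas phase.

The chloro member has a reaction energy of -48.8 kcal/mol at B3LYP-D3(BJ)/def2-SVP, the formyl member one of -44.5 kcal/mol; the two differ by 4.3 kcal/mol, with the chloro member the lower.

The reaction energies at ωB97M-V/def2-TZVP are -55.8 kcal/mol (the chloro member) and -54.1 kcal/mol (the formyl member): a difference of 1.7 kcal/mol, and the chloro member lies lower.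

The formyl member's reaction energy less the chloro member's equals the energy of an exchange on paper, in which the formyl member's reaction runs forwards and the chloro member's backwards.

The shifts from B3LYP-D3(BJ)/def2-SVP to ωB97M-V/def2-TZVP are -7.0 kcal/mol (the chloro member) and -9.6 kcal/mol (the formyl member); the difference was +4.3 kcal/mol and becomes +1.7 kcal/mol: a change of 2.6 kcal/mol.

From 1,017 reactions of this class 935 pairs were formed and counted: the median sizes are 7.1 kcal/mol for the shift of a reaction energy and 0.5 kcal/mol for the change of a difference; in eight pairs out of ten the change stays at 1.1 kcal/mol or less; of 676 pairs with a lower member at B3LYP-D3(BJ)/def2-SVP, that member is still the lower at ωB97M-V/def2-TZVP in 588, the other one in none, and the call is too close in 88; this pair is one of the pairs counted for the class.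

For a pair of the class that was not counted, no correction is applied: the difference at B3LYP-D3(BJ)/def2-SVP is taken over at ωB97M-V/def2-TZVP, and eight times out of ten that misses by 1.1 kcal/mol or less; the lower member stays the lower in 588 of 676 pairs that can be ranked; one reaction energy alone shifts by 7.1 kcal/mol in the median, at least double the 0.5 kcal/mol of a difference; agreement between the two settings is counted; the accuracy of either level is a separate matter.

This pair: a change of 2.6 kcal/mol in the difference, outside the 1.1 kcal/mol that covers eight pairs in ten; and the chloro member keeps the lower reaction energy from B3LYP-D3(BJ)/def2-SVP to ωB97M-V/def2-TZVP.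

How often such an estimate holds was counted on some computed cases of the class; for further cases it may hold less often.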